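Read the two ketenes in `C[C:9](Cl)=[C:2]=O.CC(C(C)C)=[C:1]=[O:4]>>C/C(C(C)C)=[C:1]1/[C@@:9](C)(Cl)[C:2](=O)[O:4]1` by what sits on their reacting atoms. C9 carries a methyl group and a chlorine and is double-bonded to C2, which holds the carbonyl oxygen. C1 is the central carbon of the second ketene and is double-bonded to O4, and the carbon next to C1 bears a methyl and an isopropyl group. The step drawn here, read from left to right, is a [2+2] cycloaddition of two ketenes to a 4-alkylidene beta-lactone (the diketene type). C9-C1 and C2-O4 are the new bonds, while C9-C2 drops to a single bond and C1-O4 drops to a single bond. The product holds a four-membered ring with an exocyclic alkene.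

From these groups the forecaster reasoned that the chlorine would pull electron density away from C9 and make it a weaker nucleophile. That should slow the forming C9-C1 bond. C2 should become a better electrophile for the oxygen, which would help the second bond. The methyl and isopropyl groups near the forming carbon-carbon bond should push the barrier above that of unsubstituted ketenes. The loss of the cumulated double bonds should add to that push. The forecaster judged the exchange of ketene double bonds for two new single bonds to be favourable. The four-membered ring and the alkene beside the isopropyl group should take back part of that gain, and the step should still run clearly downhill.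

To put figures on this, the level is ωB97M-V/def2-TZVP//B3LYP-D3(BJ)/def2-SVP in the gas phase and the energies are given in electronic energy, unless something else is named; a barrier is counted from the separated molecules. The climb to the saddle point comes out as a 21.6 kcal/mol barrier in electronic energy above the separated molecules at ωB97M-V/def2-TZVP//B3LYP-D3(BJ)/def2-SVP in the gas phase. The blind forecast of 28.0 kcal/mol for the barrier in electronic energy above the separated molecules at ωB97M-V/def2-TZVP//B3LYP-D3(BJ)/def2-SVP in the gas phase was 6.4 kcal/mol too high.

That figure is the bare electronic energy, and the same saddle point can be quoted in other kinds of energy. Zero-point energy is the vibrational energy that a molecule keeps even in its lowest state. Next comes a 22.3 kcal/mol barrier in electronic energy with zero-point energy above the separated molecules at ωB97M-V/def2-TZVP//B3LYP-D3(BJ)/def2-SVP in the gas phase. Beside it stands a 21.7 kcal/mol barrier in enthalpy above the separated molecules at ωB97M-V/def2-TZVP//B3LYP-D3(BJ)/def2-SVP in the gas phase. The following figure is a 35.8 kcal/mol barrier in free energy (harmonic, 1 atm) above the separated molecules at ωB97M-V/def2-TZVP//B3LYP-D3(BJ)/def2-SVP in the gas phase, and its companion is a 33.9 kcal/mol barrier in free energy (harmonic, 1 M) above the separated molecules at ωB97M-V/def2-TZVP//B3LYP-D3(BJ)/def2-SVP in the gas phase. The last pair is a 36.3 kcal/mol barrier in free energy (low modes after Grimme, 1 atm) above the separated molecules at ωB97M-V/def2-TZVP//B3LYP-D3(BJ)/def2-SVP in the gas phase and a 34.4 kcal/mol barrier in free energy (low modes after Grimme, 1 M) above the separated molecules at ωB97M-V/def2-TZVP//B3LYP-D3(BJ)/def2-SVP in the gas phase.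

The same structures can also be rescored with other methods. On the geometries optimised at B3LYP-D3(BJ)/def2-SVP, the saddle point's and those of the minima on both sides, the barrier in electronic energy above the separated molecules in the gas phase comes to 18.3 kcal/mol at B3LYP-D3(BJ)/def2-SVP, 20.7 kcal/mol at M06-2X/6-31G(d), 23.7 kcal/mol at M06-2X/def2-TZVP, 24.5 kcal/mol at ωB97X-D/def2-TZVP and 21.6 kcal/mol at ωB97M-V/def2-TZVP. Each of these can be set against the method that produced the geometries. Going from B3LYP-D3(BJ)/def2-SVP to M06-2X/6-31G(d)//B3LYP-D3(BJ)/def2-SVP, in electronic energy in the gas phase, raises the barrier, counted from the separated molecules, by 2.5 kcal/mol, and going from B3LYP-D3(BJ)/def2-SVP to M06-2X/def2-TZVP//B3LYP-D3(BJ)/def2-SVP, in electronic energy in the gas phase, raises the barrier, counted from the separated molecules, by 5.4 kcal/mol. Going from B3LYP-D3(BJ)/def2-SVP to ωB97X-D/def2-TZVP//B3LYP-D3(BJ)/def2-SVP, in electronic energy in the gas phase, raises the barrier, counted from the separated molecules, by 6.3 kcal/mol.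

Two solvents remain, each treated with two continuum models. Going from the gas phase to a conductor-like polarizable continuum model of acetonitrile at B3LYP-D3(BJ)/def2-SVP, in electronic energy, moves the barrier, counted from the separated molecules, by 0.3 kcal/mol, which counts as about the same, and going from the gas phase to the SMD (solvation model based on density) continuum model of acetonitrile at B3LYP-D3(BJ)/def2-SVP, in electronic energy, moves the barrier, counted from the separated molecules, by 0.5 kcal/mol, which counts as about the same. Going from the gas phase to a conductor-like polarizable continuum model of toluene at B3LYP-D3(BJ)/def2-SVP, in electronic energy, moves the barrier, counted from the separated molecules, by 0.2 kcal/mol, which counts as about the same, and going from the gas phase to the SMD (solvation model based on density) continuum model of toluene at B3LYP-D3(BJ)/def2-SVP, in electronic energy, moves the barrier, counted from the separated molecules, by 0.8 kcal/mol, which counts as about the same.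

That leaves the question of where the step leads. The calculation first offers a reaction energy in electronic energy between the minima at the two ends of the path at B3LYP-D3(BJ)/def2-SVP in the gas phase that comes to -31.9 kcal/mol. Beside it stands a reaction energy in electronic energy between the minima at the two ends of the path at ωB97M-V/def2-TZVP//B3LYP-D3(BJ)/def2-SVP in the gas phase that comes to -34.5 kcal/mol. The third figure is a reaction energy in electronic energy between the separate, relaxed molecules of the two sides at ωB97M-V/def2-TZVP//B3LYP-D3(BJ)/def2-SVP in the gas phase that comes to -39.2 kcal/mol. The blind forecast of -18.0 kcal/mol for the reaction energy in electronic energy between the separate, relaxed molecules of the two sides at ωB97M-V/def2-TZVP//B3LYP-D3(BJ)/def2-SVP in the gas phase was 21.2 kcal/mol too high.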